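Note to self on this step, structures first: `COCC(C)(C)[C:4]1([Cl:7])[N:6]=[N:9]1>>COCC(C)(C)[C:4][Cl:7].[N:6]#[N:9]`. C4 carries Cl7 and one carbon substituent, a quaternary carbon with two methyl groups and a methoxymethyl group on it, whose oxygen lies three bonds from C4. The step drawn here, read from left to right, is a loss of dinitrogen from a diazirine to a carbene. The reactant is a three-membered ring of C4, N6 and N9: two single bonds run from C4 to the nitrogens, and a double bond joins N6 and N9. Neither nitrogen bears a substituent, C4 bears no hydrogen, and no formal charges are drawn. Two bonds break, C4-N6 and C4-N9, and the ring opens. The two nitrogens leave as one small molecule, `N#N`, now joined by a triple bond. What remains is `COCC(C)(C)[C:4][Cl:7]`, where C4 has two neighbours, Cl7 and the quaternary carbon, and is the carbene centre. Barriers from the reactant at its lowest located minimum, in electronic energy, in the gas phase, on geometries optimised at B3LYP-D3(BJ)/def2-SVP. At M06-2X/def2-TZVP this step's barrier is 37.6 kcal/mol, at ωB97M-V/def2-TZVP 35.5 kcal/mol: a move by -2.1 kcal/mol. In its class 106 steps are computed alike, median move -2.1 kcal/mol; between -2.4 kcal/mol and -1.8 kcal/mol fall eight of ten moves: this step lies inside that span. On a next step computed alike the M06-2X/def2-TZVP barrier and the class's median together estimate the barrier that ωB97M-V/def2-TZVP would give, allowance 0.3 kcal/mol: in the class itself that held for eight of ten or more of the steps. With no median added, this step's two barriers, 37.6 kcal/mol and 35.5 kcal/mol, are 2.1 kcal/mol apart; the class's median added gives a sum of 35.5 kcal/mol, 0.0 kcal/mol away: within the allowance. This step belongs to the 106 steps counted.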